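On seeing the structures, the forecaster thought of a methoxy group walking from one end of a three-carbon frame to the other. Let us put the same drawing on the board. The reactant is `[H]/[N:1]=[C:5]([O:6]C)\[CH:2]=[C:8](/C)N`, and the product is `C[O:6][C:8](C)(N)[CH:2]=[C:5]=[NH:1]`. In the reactant O6 sits on C5, the carbon that also carries the double bond to N1. The chain runs from C5 through C2 to C8, and C8 bears a methyl group and an amino group. In the product the methoxy oxygen is on C8, and C5 stands in the middle of a cumulated unit between C2 and N1. We read the changes straight off the drawing. C8-O6 forms. C5-O6 breaks. C8-C2 drops to a single bond. C5-C2 rises to a double bond. The reacting atoms C5, C2, C8 and O6 close a ring of four atoms at the transition state, with the oxygen bridging the two ends.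

Now the reasoning that went with that thought. The forecaster reasoned that a shift of a heteroatom across such a frame would be poorly set up in orbital terms, so it expected a costly climb. It thought that the two nitrogen atoms would help by supporting a polarized bridging arrangement, with negative charge expected on the oxygen and positive charge expected to spread over the frame. The forecaster argued that this help should keep the climb under that of an all-carbon analogue. It also judged that the cumulated product would be less stable than the conjugated reactant, so the step should cost energy overall. From this the forecaster concluded that the saddle point should be displaced toward the product side. For the two carbon-oxygen contacts it expected both to be stretched a good way beyond ordinary bonds, with the breaking one expected to be the longer of the pair. The forecaster reasoned that C8 should already be close to tetrahedral, so the forming contact should be the tighter one.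

We turn to what the calculation gives, geometry to begin with. At the ends of the path we find a C5-O6 distance of 1.36 Å at the reactant end of the path and a C8-O6 distance of 1.44 Å at the product end of the path. The saddle point shows 1.77 Å for C8-O6 and 1.74 Å for C5-O6 at the transition state, and the calculation gives a single imaginary frequency of 480i cm-1. Within that mode, C5-O6 makes up 70% of the stretching of the two forming and breaking bonds in the imaginary mode.

How far along are the two bonds? A word on terms: by bond order is meant the Wiberg bond order in the IAO basis, by charge the IAO charge, at B3LYP-D3(BJ)/def2-SVP. The calculation gives a bond order of 0.51 for C8-O6 at the transition state and a bond order of 0.49 for C5-O6. On the frame we find a bond order of 1.03 for C8-C2, a bond order of 1.50 for C5-C2 and a bond order of 1.84 for C5-N1. As for the course of events, along the path C8-O6 and C5-O6 change together, and along the path the bonds change in one stage. On progress, the two forming and breaking bonds have made 54% of their change in bond order on average at the transition state.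

What about the polarization that was pictured? For the oxygen the calculation gives O6 with a charge of -0.34 e at the reactant end of the path and O6 with a charge of -0.37 e at the transition state. For the receiving carbon it gives C8 with a charge of 0.17 e at the reactant end of the path and C8 with a charge of 0.33 e at the transition state.

Only now do we need energies, and the convention comes with them: energies are given in electronic energy at ωB97M-V/def2-TZVP//B3LYP-D3(BJ)/def2-SVP in the gas phase, unless something else is named, and a barrier is counted from the minimum at the reactant end of the path. The calculation gives a barrier of 58.9 kcal/mol in electronic energy above the minimum at the reactant end of the path at ωB97M-V/def2-TZVP//B3LYP-D3(BJ)/def2-SVP in the gas phase. For the step as a whole it gives a reaction energy of 23.8 kcal/mol in electronic energy between the minima at the two ends of the path at ωB97M-V/def2-TZVP//B3LYP-D3(BJ)/def2-SVP in the gas phase.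

That leaves us to go through the guesses one at a time. On the height of the climb: the blind forecast of 47.0 kcal/mol for the barrier in electronic energy above the minimum at the reactant end of the path at ωB97M-V/def2-TZVP//B3LYP-D3(BJ)/def2-SVP in the gas phase came out 11.9 kcal/mol too low. On where the saddle point lies along the path: the blind forecast that the transition state would be late does not hold: the saddle point is central. On the new contact to the oxygen: the blind forecast of 1.96 Å for C8-O6 at the transition state came out 0.19 Å too long. On the contact that is given up: the forecast of 2.02 Å for C5-O6 came out 0.28 Å too long.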